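`CCC(=O)/[CH:4]=[CH:6]/[CH2:5][S@:3](C)=[O:2]`

A ketone carbonyl group sits on C4 and a sulfinyl sulfur, S3, sits on C5 in the step `CCC(=O)/[CH:4]=[CH:6]/[CH2:5][S@:3](C)=[O:2]>>CCC(=O)[C@@H:4]([CH:6]=[CH2:5])[O:2][S:3]C`. As drawn, from left to right, this step is a [2,3]-sigmatropic rearrangement of an allylic sulfoxide or selenoxide (the Mislow-Evans type).

What is the molecule on the left? It is an open-chain ketone, with an ethyl group on one side of its carbonyl carbon and an unsaturated chain on the other. C4 and C6 each carry one hydrogen and share a double bond. C5 is a methylene group between C6 and S3. S3 carries a methyl group and O2, and it is the stereocentre of this molecule.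

What is the molecule on the right? It is a ketone with an oxygen on the carbon next to its carbonyl group. C4 is the stereocentre here, and it bears the carbonyl group, one hydrogen, O2 and C6. C6 and C5 make up a vinyl group that ends in a methylene. O2 links C4 to S3, and S3 has its methyl group as its only other partner.

Which bonds are new and which are gone? C4-O2 is the new bond, and C5-S3 is lost. C6-C5 rises to a double bond. C4-C6 drops to a single bond, and S3-O2 drops to a single bond.

One set of geometries, optimised at B3LYP-D3(BJ)/def2-SVP, serves both levels; reaction energies are differences between the reactant and the product, each at its lowest located minimum; the energies are electronic, in the gas phase. This step's reaction energy is -4.2 kcal/mol at B3LYP-D3(BJ)/def2-SVP and 4.7 kcal/mol at ωB97M-V/def2-TZVP: the reaction energy shifts by +8.9 kcal/mol; so the reaction energy changes sign with the level. Over 139 counted steps of this class, the median shift is +8.8 kcal/mol, with eight of ten between +2.1 kcal/mol and +10.7 kcal/mol; this step, one of those counted, lies inside that span. On a further step of the class, add 8.8 kcal/mol to the value at B3LYP-D3(BJ)/def2-SVP, and the result estimates that step's reaction energy at ωB97M-V/def2-TZVP, with a margin of 6.7 kcal/mol (how far that span reaches from its median); it is the shift's spread that the margin measures: how near either level comes to the true value is another matter. For this step the rule yields -4.2 kcal/mol plus 8.8 kcal/mol, that is 4.6 kcal/mol; the value computed at ωB97M-V/def2-TZVP is 4.7 kcal/mol, 0.1 kcal/mol away, inside the margin.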